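`CC(C)/[CH:1]=[S+:6]/[O-:2].C[C:7](C1CC1)=[CH2:9]>>CC(C)[C@H:1]1[S:6][O:2][C@:7](C)(C2CC2)[CH2:9]1`

`CC(C)/[CH:1]=[S+:6]/[O-:2].C[C:7](C(F)F)=[CH2:9]>>CC(C)[C@@H:1]1[S:6][O:2][C@@:7](C)(C(F)F)[CH2:9]1`

Read from left to right, both reactions drawn here are of one class: each is a 1,3-dipolar cycloaddition of a sulfine (a thiocarbonyl oxide) to an alkene.

The single change between the two structures is the group on C7 of the alkene: the cyclopropyl member carries a cyclopropyl group there, and the difluoromethyl member carries a difluoromethyl group, a carbon bearing two fluorines and one hydrogen. Everything else is shared. The sulfine is the same molecule in both reactions: C1 bears an isopropyl group and one hydrogen and is double-bonded to S6, which has a formal positive charge, and S6 is bonded to O2, which has a formal negative charge. In the alkene, C7 is double-bonded to C9, a methylene end, and C7 also bears a methyl group. In both members two bonds form: C1-C9 joins one end of the dipole to the methylene end, and O2-C7 joins the other end to the substituted alkene carbon, so the changed group stands directly on an atom that gains a bond. C1-S6 drops to a single bond, C9-C7 drops to a single bond, and no bond breaks as drawn. Each product is a neutral, saturated five-membered ring of C1, S6, O2, C7 and C9, with the isopropyl group on C1 and, on C7, the methyl group and the group of its member.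

A gap is called only where it is larger than 1.0 kcal/mol; for either member a barrier is the height above the separated molecules; the kind of energy and the medium stay the same throughout: electronic energy, in the gas phase; no structure is optimised anew for either level: the geometries are those of B3LYP-D3(BJ)/def2-SVP.

At B3LYP/def2-SVP the barrier is 16.2 kcal/mol for the cyclopropyl member and 14.4 kcal/mol for the difluoromethyl member: the difluoromethyl member has the lower barrier, by 1.8 kcal/mol.

The cyclopropyl member's barrier stands at 6.0 kcal/mol and the difluoromethyl member's at 4.8 kcal/mol at B3LYP-D3(BJ)/def2-SVP: the difluoromethyl member has the lower barrier, by 1.2 kcal/mol.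

Going from B3LYP/def2-SVP to B3LYP-D3(BJ)/def2-SVP, the barrier of the cyclopropyl member moves by -10.2 kcal/mol, that of the difluoromethyl member by -9.6 kcal/mol; the gap, the difluoromethyl member's barrier less the cyclopropyl member's, goes from -1.8 kcal/mol to -1.2 kcal/mol: a move of 0.6 kcal/mol.

Taking the counted pairs of the class together, 435 pairs of 354 reactions, a gap moves by 0.6 kcal/mol in the median where a barrier moves by 10.2 kcal/mol (sizes alone), and by 1.1 kcal/mol or less in eight pairs of ten; the order that is called at B3LYP/def2-SVP, in 280 pairs, stands at B3LYP-D3(BJ)/def2-SVP in 250, is turned round in none and is too close to call in 30; this pair is among those counted.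

With a further pair of the class in view, take the gap at B3LYP/def2-SVP as the estimate of the gap at B3LYP-D3(BJ)/def2-SVP, usually to within 1.1 kcal/mol; the barriers themselves move at least twice as far: 10.2 kcal/mol in the median against 0.6 kcal/mol; these numbers are on the change of level alone, not on how true either level is.

This pair's gap moves by 0.6 kcal/mol, within the allowance of 1.1 kcal/mol; the pair's order holds: the difluoromethyl member has the lower barrier at B3LYP/def2-SVP and at B3LYP-D3(BJ)/def2-SVP.

How often such an estimate holds was counted on some computed cases of the class; for further cases it may hold less often.

The def2-SVP basis is too small for the bonds of oxidised sulfur. The barriers are better taken from ωB97M-V/def2-TZVP, which on the same geometries gives 16.5 kcal/mol for the cyclopropyl member and 16.3 kcal/mol for the difluoromethyl member. By those values the two barriers are too close to rank.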